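Note to self, reading the groups at the reacting atoms off `CC(C)/[CH:9]=[S+:6]/[O-:7].C[C:8](C)=[CH:5]C=O>>CC(C)[C@@H:9]1[S:6][O:7][C@H:5](C=O)[C:8]1(C)C`: C9 carries an isopropyl group and one hydrogen, C8 carries two methyl groups, and C5 carries one hydrogen and an aldehyde group. The step drawn here, read from left to right, is a 1,3-dipolar cycloaddition of a sulfine (a thiocarbonyl oxide) to an alkene.

On the left stand two molecules. The sulfine is a chain of three atoms, C9, S6 and O7: C9 is double-bonded to S6, S6 bears a formal plus charge, and O7, singly bonded to S6, bears a formal minus charge. As drawn, the isopropyl group and O7 lie on opposite sides of the C9-S6 double bond. The alkene is an unsaturated aldehyde: C8 and C5 share the double bond, and the aldehyde carbon is attached directly to C5. C8 has no hydrogen on it, just the two methyl groups and its bond to C5.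

The two ends of the chain join the two alkene carbons. C9 pairs with C8, and C9-C8 is a new bond; O7 pairs with C5, and O7-C5 is a new bond. C9-S6 drops to a single bond, and C8-C5 drops to a single bond. S6-O7 is drawn single on both sides, and the aldehyde group is drawn unchanged. At the saddle point the reacting atoms form a ring of five atoms, and the shape is endo, with the aldehyde's carbonyl group s-trans to the reacting C8-C5 double bond.

New in the product is a saturated ring through S6, O7, C5, C8 and C9, free of formal charges, with stereocentres at C9 and C5.

Geometries from B3LYP-D3(BJ)/def2-SVP; on them electronic energies in the gas phase, barriers from the separated molecules. -12.3 kcal/mol: by so much this step's barrier moves from B3LYP/def2-SVP, 24.8 kcal/mol, to B3LYP-D3(BJ)/def2-SVP, 12.5 kcal/mol. The 423 steps of its class computed alike show -10.3 kcal/mol in the median for that change, eight of ten between -12.4 kcal/mol and -8.1 kcal/mol: this step lies inside that span. What to allow for on a next step of this class computed alike: 2.2 kcal/mol around the barrier at B3LYP/def2-SVP with the class's median added, as in eight of ten or more of these steps. On this step itself 24.8 kcal/mol with the median added gives 14.5 kcal/mol, 2.0 kcal/mol from the 12.5 kcal/mol at B3LYP-D3(BJ)/def2-SVP: within that allowance. A basis as small as def2-SVP describes oxidised sulfur poorly. With the geometries unchanged, a better level, ωB97M-V/def2-TZVP, gives this step a barrier of 23.0 kcal/mol.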